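What is the barrier of the step below, and from which kind of energy and which zero is that number taken?

The step is `c1ccc([N+:4](=[CH2:6])[O-:1])cc1.C1CC1[CH:3]=[CH2:9]>>c1ccc([N:4]2[CH2:6][CH2:9][C@H:3](C3CC3)[O:1]2)cc1`. On the left, N4 carries a phenyl ring and a formal positive charge, and two further atoms sit on it: O1, with a formal negative charge, and the methylene carbon C6, drawn double to N4. In the other molecule a cyclopropyl ring sits on C3, and C3 is drawn double to the methylene end C9. On the right, two bonds form, C6-C9 and O1-C3, and the five atoms O1, N4, C6, C9 and C3 make up a ring. C6-N4 and C9-C3 drop to single bonds. The phenyl ring stays on N4 and the cyclopropyl ring stays on C3. At the transition state the reacting atoms form a ring of five atoms, and the arrangement is exo. The step drawn here, read from left to right, is a 1,3-dipolar cycloaddition of a nitrone to an alkene.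

How high does the saddle point lie above its starting molecules? What happens to that height from one kind of energy to the next? And what becomes of it when the zero of the count moves?

Unless something else is named, barriers are counted from the separated molecules and given in electronic energy, in the gas phase, at ωB97M-V/def2-TZVP//B3LYP-D3(BJ)/def2-SVP. The bare electronic energy comes first: the step has a barrier that comes to 8.6 kcal/mol in electronic energy above the separated molecules at ωB97M-V/def2-TZVP//B3LYP-D3(BJ)/def2-SVP in the gas phase. Zero-point energy is the vibrational energy that molecules retain even in their lowest vibrational level. With that term included, the step has a barrier that comes to 10.0 kcal/mol in electronic energy with zero-point energy above the separated molecules at ωB97M-V/def2-TZVP//B3LYP-D3(BJ)/def2-SVP in the gas phase. Enthalpy is the next kind, and here the step has a barrier that comes to 9.5 kcal/mol in enthalpy above the separated molecules at ωB97M-V/def2-TZVP//B3LYP-D3(BJ)/def2-SVP in the gas phase. Free energy comes next in its harmonic form, where the step has a barrier that comes to 22.3 kcal/mol in free energy (harmonic, 1 atm) above the separated molecules at ωB97M-V/def2-TZVP//B3LYP-D3(BJ)/def2-SVP in the gas phase. The treatment of low modes is the next item, and the step then has a barrier that comes to 23.5 kcal/mol in free energy (low modes after Grimme, 1 atm) above the separated molecules at ωB97M-V/def2-TZVP//B3LYP-D3(BJ)/def2-SVP in the gas phase. The standard state comes last, and in the harmonic treatment the step has a barrier that comes to 20.4 kcal/mol in free energy (harmonic, 1 M) above the separated molecules at ωB97M-V/def2-TZVP//B3LYP-D3(BJ)/def2-SVP in the gas phase. With the low modes treated after Grimme, that standard state gives a barrier that comes to 21.6 kcal/mol in free energy (low modes after Grimme, 1 M) above the separated molecules at ωB97M-V/def2-TZVP//B3LYP-D3(BJ)/def2-SVP in the gas phase.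

The two molecules can also form a complex, and this complex is the second zero. Counted from it, the step has a barrier that comes to 13.6 kcal/mol in electronic energy above the complex of the two partners at ωB97M-V/def2-TZVP//B3LYP-D3(BJ)/def2-SVP in the gas phase. The same zero serves for free energy, where the step has a barrier that comes to 15.8 kcal/mol in free energy (low modes after Grimme, 1 atm) above the complex of the two partners at ωB97M-V/def2-TZVP//B3LYP-D3(BJ)/def2-SVP in the gas phase.

How far apart do the two zeros lie? Counted from the complex of the two partners the barrier in electronic energy at B3LYP-D3(BJ)/def2-SVP in the gas phase is 7.4 kcal/mol higher than counted from the separated molecules. The depth of the complex is no sharp number here: in a double-zeta basis close partners borrow each other's basis functions, and that lowers both the complex and the transition state by a few kcal/mol against the separated molecules.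

Where does the step lead? The step has a reaction energy of -35.3 kcal/mol in electronic energy between the minima at the two ends of the path at ωB97M-V/def2-TZVP//B3LYP-D3(BJ)/def2-SVP in the gas phase. The calculation also returns a reaction energy of -29.9 kcal/mol in electronic energy between the minima at the two ends of the path at B3LYP-D3(BJ)/def2-SVP in the gas phase.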